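`C1C[N+:1]([O-:2])=[CH:6]C1.c1cncc(C[C:5]#[CH:8])c1`

Let us put the ring on the board: five atoms, N1, O2 and C6 from one molecule, C5 and C8 from the other, with the whole reaction written out beside them, `C1C[N+:1]([O-:2])=[CH:6]C1.c1cncc(C[C:5]#[CH:8])c1>>c1cncc(C[C:5]2=[CH:8][O:2][N:1]3CCC[C@@H:6]32)c1`. As drawn, from left to right, this step is a 1,3-dipolar cycloaddition of a nitrone to an alkyne.

Taking the partners apart, the nitrone `C1C[N+:1]([O-:2])=[CH:6]C1` has N1 with a formal positive charge, O2 with a formal negative charge, and a double bond from N1 to C6. The alkyne `c1cncc(C[C:5]#[CH:8])c1` has the triple bond C5-C8, with a hydrogen on C8 and a methylene link from C5 to a pyridine ring. On the right of the arrow we draw `c1cncc(C[C:5]2=[CH:8][O:2][N:1]3CCC[C@@H:6]32)c1`.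

The two ends of the triple bond are C5 and C8, and the two ends of the nitrone's three-atom stretch are C6 and O2. Two bonds form, C6-C5 and O2-C8, and these close the new ring. C6-N1 drops to a single bond. C5-C8, drawn triple on the left, is drawn double on the right. The formal charges on N1 and O2 are gone from the drawing on the right, and C6 is now a stereocentre. We take the open questions as the path reaches them.

Two conventions come in here, for the numbers to come. Unless something else is named, an energy here is an electronic energy at B3LYP-D3(BJ)/def2-SVP in the gas phase and a barrier is counted from the complex of the two partners. The bond orders are of Wiberg's kind, in the IAO basis and the charges are IAO charges.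

Our eyes go to C6-C5 and O2-C8, the two bonds that form: 27% of the way along the stretch of the path in which the bonds change, the electronic energy at B3LYP-D3(BJ)/def2-SVP in the gas phase lies 16.0 kcal/mol above the complex of the two partners; C6-C5 measures 2.41 Å (bond order 0.17), O2-C8 measures 2.18 Å (0.21).

Where does the transition state lie? 41% of the stretch of the path in which the bonds change lies before the transition state. How high does that saddle point stand? The calculation finds a barrier of 18.3 kcal/mol in electronic energy above the complex of the two partners at B3LYP-D3(BJ)/def2-SVP in the gas phase. Beside it we write a barrier of 21.1 kcal/mol in electronic energy above the complex of the two partners at ωB97M-V/def2-TZVP//B3LYP-D3(BJ)/def2-SVP in the gas phase.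

How far have the bond changes come at that point? Judged by how far the bond changes have come at the transition state, 32% on average (under 40% early, over 60% late), the transition state is early; the per cent of the stretch says where it lies on the way, which is another measure. Which of the two new bonds has come further at the saddle point? C6-C5 and O2-C8 are about equally far along at the transition state. Do the two new bonds change together or one after the other along the path? Along the path C6-C5 and O2-C8 change together. At what point along the stretch is each of them half changed? C6-C5 is half changed at 53% of the stretch of the path in which the bonds change, and O2-C8 is half changed at 55% of that stretch. The path has a single stage.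

We now mark C6, C5, O2 and C8 again: 74% of the way along the stretch of the path in which the bonds change, the electronic energy at B3LYP-D3(BJ)/def2-SVP in the gas phase lies 2.1 kcal/mol below the complex of the two partners; C6-C5 measures 1.85 Å (bond order 0.77), O2-C8 measures 1.68 Å (0.80). At 74% of that stretch the path is not yet at its end: the energy there lies 36.6 kcal/mol above the minimum at the product end of the path. The calculation gives a reaction energy that comes to -38.7 kcal/mol in electronic energy between the minima at the two ends of the path at B3LYP-D3(BJ)/def2-SVP in the gas phase.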